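I start from what is drawn: `Fc1cc(F)cc([C:6]([O:1][CH2:4][C:2]#[CH:7])=[CH2:8])c1>>Fc1cc(F)cc([C:6](=[O:1])[CH2:8][CH:7]=[C:2]=[CH2:4])c1`. C8-C7 has to form. O1-C4 has to break. C8 is the terminal methylene carbon on C6, C7 is the terminal carbon of the triple bond, and C4 links O1 to C2. Around those two changes the drawing shifts other bonds as well. C6-O1 rises to a double bond. C8-C6 drops to a single bond. C4-C2 rises to a double bond. C2-C7 drops from a triple to a double bond. At the transition state the reacting atoms form a ring of six atoms. The step drawn here, read from left to right, is a propargyl Claisen-type [3,3]-sigmatropic rearrangement to an allene.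

I have one saddle point to deal with. How high is it? Which number do I call the barrier? From where do I count it? I settle the convention now. What follows is electronic energy at ωB97M-V/def2-TZVP on geometries from B3LYP-D3(BJ)/def2-SVP in the gas phase wherever nothing else is named, with each barrier counted from the reactant at its lowest located minimum.

For my base, the saddle point stands at a barrier of 29.3 kcal/mol in electronic energy above the reactant at its lowest located minimum at ωB97M-V/def2-TZVP//B3LYP-D3(BJ)/def2-SVP in the gas phase.

The next term brings me to a barrier of 28.1 kcal/mol in electronic energy with zero-point energy above the reactant at its lowest located minimum at ωB97M-V/def2-TZVP//B3LYP-D3(BJ)/def2-SVP in the gas phase.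

One further step brings me to a barrier of 27.6 kcal/mol in enthalpy above the reactant at its lowest located minimum at ωB97M-V/def2-TZVP//B3LYP-D3(BJ)/def2-SVP in the gas phase. How big is that step from the base? Going from electronic energy to enthalpy at B3LYP-D3(BJ)/def2-SVP in the gas phase lowers the barrier, counted from the reactant at its lowest located minimum, by 1.7 kcal/mol.

The harmonic treatment places the saddle point at a barrier of 28.8 kcal/mol in free energy (harmonic, 1 atm) above the reactant at its lowest located minimum at ωB97M-V/def2-TZVP//B3LYP-D3(BJ)/def2-SVP in the gas phase.

Treating the low modes separately, I arrive at a barrier of 28.7 kcal/mol in free energy (low modes after Grimme, 1 atm) above the reactant at its lowest located minimum at ωB97M-V/def2-TZVP//B3LYP-D3(BJ)/def2-SVP in the gas phase. And the step from the base to this kind of energy? Going from electronic energy to free energy (low modes after Grimme, 1 atm) at B3LYP-D3(BJ)/def2-SVP in the gas phase moves the barrier, counted from the reactant at its lowest located minimum, by 0.6 kcal/mol, which counts as about the same.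

One setting remains, the standard state. For a dissolved species, the standard state is the reference concentration to which its free energy is referred. With the harmonic treatment this gives a barrier of 28.8 kcal/mol in free energy (harmonic, 1 M) above the reactant at its lowest located minimum at ωB97M-V/def2-TZVP//B3LYP-D3(BJ)/def2-SVP in the gas phase. With the low modes treated separately, I end up at a barrier of 28.7 kcal/mol in free energy (low modes after Grimme, 1 M) above the reactant at its lowest located minimum at ωB97M-V/def2-TZVP//B3LYP-D3(BJ)/def2-SVP in the gas phase.

Now the zero of the count. The path has a starting point of its own. Counted from there, the saddle point stands at a barrier of 27.2 kcal/mol in electronic energy above the minimum at the reactant end of the path at ωB97M-V/def2-TZVP//B3LYP-D3(BJ)/def2-SVP in the gas phase.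

Where does the step lead? It leads to `[CH2:4]=[C:2]=[CH:7][CH2:8][C:6](=[O:1])c1cc(F)cc(F)c1`, with C6-O1 as a carbonyl and C7, C2 and C4 as the allene. The calculation has a reaction energy of -29.0 kcal/mol in electronic energy between the minima at the two ends of the path at B3LYP-D3(BJ)/def2-SVP in the gas phase. I also get a reaction energy of -26.8 kcal/mol in electronic energy between the minima at the two ends of the path at ωB97M-V/def2-TZVP//B3LYP-D3(BJ)/def2-SVP in the gas phase.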